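`[N-:3]=[N+:2]=[O:7].CCOC(=O)[C:4]1=[CH:5]CCCC1>>CCOC(=O)[C@:4]12CCCC[C@H:5]1[O:7][N:2]=[N:3]2`

`[N-:3]=[N+:2]=[O:7].CC[C:4]1=[CH:5]CCCC1>>CC[C@:4]12CCCC[C@H:5]1[O:7][N:2]=[N:3]2`

The pair shown is made of two reactions of a single class: each time, from left to right as drawn, a 1,3-dipolar cycloaddition of nitrous oxide to an alkene.

The single change between the two structures is the group on C4: an ethoxycarbonyl group in the ethoxycarbonyl member, an ethyl group in the ethyl member. On the left-hand side of each reaction stand two separate molecules: nitrous oxide, with N2 between N3 and O7, and a cyclohexene whose ring double bond is C5-C4. On the right-hand side stands one bicyclic molecule, in which a five-membered ring of C4, C5, O7, N2 and N3 shares the C5-C4 bond with the six-membered carbocycle. The right-hand side has two bonds that the left-hand side lacks: O7-C5 forms and N3-C4 forms. No bond is lost outright in either member: C5-C4 drops to a single bond, and O7-N2 drops to a single bond. The formal charges on N2 and N3 are gone from the right-hand side. On both sides the changed group is bonded directly to C4, an atom whose bonds change. On the left-hand side C4 is one end of the double bond; on the right-hand side it is a ring-fusion carbon bonded to N3. The group also stands next to C5, the other carbon with a new bond.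

Neither the kind of energy nor the medium changes: each number is an electronic reaction energy in the gas phase; a difference of 1.0 kcal/mol or less is too close to call; above that, the lower reaction energy is the more negative or less positive one; a reaction energy is, for both members, the difference between the separate, relaxed molecules of the two sides, left-hand side subtracted from right-hand side; at neither level is a structure relaxed again: reactants and products stand as optimised at B3LYP-D3(BJ)/def2-SVP.

For the reaction energy at B3LYP-D3(BJ)/def2-SVP the calculation returns -2.5 kcal/mol for the ethoxycarbonyl member and -8.5 kcal/mol for the ethyl member, so that the ethyl member lies 6.0 kcal/mol lower.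

At ωB97M-V/def2-TZVP the reaction energy of the ethoxycarbonyl member is -8.2 kcal/mol and that of the ethyl member -13.3 kcal/mol; the two differ by 5.1 kcal/mol, with the ethyl member the lower.

The difference, the ethyl member's reaction energy less the ethoxycarbonyl member's, is what a formal exchange would cost or give: the ethyl member's reaction forwards together with the ethoxycarbonyl member's backwards.

On going from B3LYP-D3(BJ)/def2-SVP to ωB97M-V/def2-TZVP the reaction energy of the ethoxycarbonyl member shifts by -5.7 kcal/mol, the one of the ethyl member by -4.8 kcal/mol; that takes the difference from -6.0 kcal/mol to -5.1 kcal/mol: a change of 0.9 kcal/mol.

For this class the count runs over 245 pairs, which draw on 216 reactions: a reaction energy shifts by 4.7 kcal/mol in the median, a difference by 0.6 kcal/mol (sizes only); eight in ten differences change by 1.0 kcal/mol at most; a lower member is named at B3LYP-D3(BJ)/def2-SVP in 179 pairs; at ωB97M-V/def2-TZVP that member stays lower in 163, gives way in none, and the call is too close in 16; this pair was itself counted for the class.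

In the case of one more pair from this class, the difference at ωB97M-V/def2-TZVP can be put equal to the one at B3LYP-D3(BJ)/def2-SVP, a rule that is off by 1.0 kcal/mol or less eight times out of ten; the ranking is kept in 163 of 179 ranked pairs; single reaction energies are shifted at least twice as much, 4.7 kcal/mol against 0.6 kcal/mol in the median; the counts compare one setting with the other and give no verdict on either level.

For this pair the rule is off by 0.9 kcal/mol, a miss within the 1.0 kcal/mol that covers eight pairs in ten; and the ethyl member keeps the lower reaction energy from B3LYP-D3(BJ)/def2-SVP to ωB97M-V/def2-TZVP.

How often such an estimate holds was counted on some computed cases of the class; for further cases it may hold less often.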